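The bonds to be made in `C=C/C=C/[c:7]1o[cH:6][cH:1][cH:3]1.C=CC(=O)[CH:5]=[CH2:9]>>C=C/C=C/[C@@:7]12O[C@@H:6]([CH:1]=[CH:3]1)[CH2:9][C@H:5]2C(=O)C=C` are C7-C5 and C6-C9. No bond breaks outright. C5-C9 drops to a single bond, as do C7-C3 and C1-C6 in the five-membered ring of the reactant `C=C/C=C/[c:7]1[cH:3][cH:1][cH:6]o1`, while C3-C1 rises to a double bond. C7 carries the unsaturated side chain, and C5 carries the carbonyl group. In the product, C7 and C6 stay linked through the ring oxygen and are also joined through C3 and C1 on one side and through C5 and C9 on the other, so a six-membered carbon ring closes with an oxygen bridge across it. The step drawn here, read from left to right, is a Diels-Alder reaction.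

The saddle point of this step was optimised at B3LYP-D3(BJ)/def2-SVP, as were the minima on both sides. There the reacting atoms form a ring of six atoms, and the structure is endo and s-cis, with the oxygen of the non-reacting carbonyl group on the same side of its bond to C5 as the double bond C5-C9. Every other level here is a single point on these geometries. How high is the barrier to this saddle point, and how far does the number differ when the basis set changes, or the functional?

Here the level is B3LYP-D3(BJ)/def2-SVP in the gas phase, energies are told in electronic energy and a barrier is measured from the separated molecules, save where something else is named. The basis set comes first: from B3LYP-D3(BJ)/def2-SVP to B3LYP-D3(BJ)/def2-TZVP//B3LYP-D3(BJ)/def2-SVP the barrier, counted from the separated molecules, rises by 2.7 kcal/mol; both barriers are in electronic energy in the gas phase. Next comes the other functional, on the original basis set: from B3LYP-D3(BJ)/def2-SVP to ωB97X-D/def2-SVP//B3LYP-D3(BJ)/def2-SVP the barrier, counted from the separated molecules, rises by 3.6 kcal/mol; both barriers are in electronic energy in the gas phase. Now for the barriers themselves. Level after level on the same structures (the saddle point and the minima on both sides, from B3LYP-D3(BJ)/def2-SVP), the barrier in electronic energy above the separated molecules in the gas phase reads 9.1 kcal/mol at B3LYP-D3(BJ)/def2-SVP, 11.8 kcal/mol at B3LYP-D3(BJ)/def2-TZVP and 12.7 kcal/mol at ωB97X-D/def2-SVP.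

What remains is the energy of the product side. At the level of the geometries, the step has a reaction energy of -3.6 kcal/mol at B3LYP-D3(BJ)/def2-SVP in the gas phase, in electronic energy, between the separate, relaxed molecules of the two sides. With the other basis set, the calculation assigns it a reaction energy of 0.9 kcal/mol at B3LYP-D3(BJ)/def2-TZVP//B3LYP-D3(BJ)/def2-SVP in the gas phase, in electronic energy, between the separate, relaxed molecules of the two sides. With the other functional, the step comes out with a reaction energy of -11.0 kcal/mol at ωB97X-D/def2-SVP//B3LYP-D3(BJ)/def2-SVP in the gas phase, in electronic energy, between the separate, relaxed molecules of the two sides. Outside that comparison, for steps of this kind the more reliable ωB97M-V/def2-TZVP puts the reaction energy about 10 kcal/mol lower than B3LYP-D3(BJ)/def2-TZVP does, which would make it about -9 kcal/mol for this step. In electronic energy the step is therefore downhill, not uphill. ωB97M-V/def2-TZVP also gives this step a barrier of 14.6 kcal/mol.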